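Begin with what you can read off the drawing of the methyl member, `C/[N:6]=[CH:5]/[C:7](C)=[CH:8]\[O:1][SiH:3](C)C`. O1 carries a silyl group whose Si3 bears one hydrogen and two methyl groups, and N6 carries a methyl group. Between O1 and N6 runs the chain C8, C7, C5, with a methyl group on C7.

What happens to it? Here is the step: `C/[N:6]=[CH:5]/[C:7](C)=[CH:8]\[O:1][SiH:3](C)C>>C[N:6](/[CH:5]=[C:7](/C)[CH:8]=[O:1])[SiH:3](C)C`. N6-Si3 forms and O1-Si3 breaks, while C8-O1 and C5-C7 rise to double bonds and N6-C5 and C7-C8 drop to single bonds.

Now the second member, `C/[N:6]=[CH:5]/[C:7](=[CH:8]\[O:1][SiH:3](C)C)C(=O)OC`. What is different? A methoxycarbonyl group stands on C7 in place of the methyl group. C7 is the middle carbon of the chain, and C5 and C8 separate it from the two atoms that hold silicon.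

The forecaster reasoned that the ester group would stabilise the starting minimum by conjugation with the C7-C8 double bond. It reasoned that the same pull would reach N6 through C5 and weaken N6 as a nucleophile toward silicon. The forecaster thought the ester group could accept some charge from the oxygen side at the transition state, but it judged that return small. The forecaster concluded that the methyl member would have the lower barrier, and it guessed the size of the gap.

What follows is electronic energy at ωB97M-V/def2-TZVP on geometries from B3LYP-D3(BJ)/def2-SVP in the gas phase wherever nothing else is named, with each barrier counted from the reactant at its lowest located minimum. Now the order of the two barriers. The blind forecast that the methyl member would have the lower barrier does not hold: the barrier in electronic energy above the reactant at its lowest located minimum at ωB97M-V/def2-TZVP//B3LYP-D3(BJ)/def2-SVP in the gas phase for the methoxycarbonyl member, 2.4 kcal/mol, is lower than that for the methyl member, 7.5 kcal/mol. And the size of the gap? The blind forecast of 2.0 kcal/mol for the gap by which the methyl member would lie below the other, both barriers taken in electronic energy above the reactant at its lowest located minimum at ωB97M-V/def2-TZVP//B3LYP-D3(BJ)/def2-SVP in the gas phase, came out 7.1 kcal/mol too large. Where does that leave the pair? The barrier in electronic energy above the reactant at its lowest located minimum at ωB97M-V/def2-TZVP//B3LYP-D3(BJ)/def2-SVP in the gas phase of the methoxycarbonyl member lies 5.1 kcal/mol below that of the methyl member.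

Go now to the transition states. The charges are IAO charges and the bond orders are of Wiberg's kind, in the IAO basis, at B3LYP-D3(BJ)/def2-SVP. Take the two silicon bonds in the methyl member: at the transition state of the methyl member, N6-Si3 is further along than O1-Si3. Set the members side by side, and the two members are about the same in the share of its change in bond order that N6-Si3 has made, the share of its change in bond order that O1-Si3 has made, the charge on N6 and the charge on Si3, all at the transition state. The transition state is central in both members. What charge sits on O1 at each saddle point? O1 carries -0.49 e on O1 at the transition state of the methyl member and -0.47 e on O1 at the transition state of the methoxycarbonyl member.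

Where does the step end? The reaction energy in electronic energy between the separate, relaxed molecules of the two sides at ωB97M-V/def2-TZVP//B3LYP-D3(BJ)/def2-SVP in the gas phase for the methyl member, 4.4 kcal/mol, is higher than that for the methoxycarbonyl member, -1.9 kcal/mol. Set beside all this one more pair of barriers, where the barrier in electronic energy above the reactant at its lowest located minimum at B3LYP-D3(BJ)/def2-SVP in the gas phase for the methyl member, 4.8 kcal/mol, is higher than that for the methoxycarbonyl member, 2.3 kcal/mol.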